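`CN(N)[C:6](=[O:2])[CH2:7][C:8](C)=O`

A: Take the ring of four atoms that the reacting atoms form at the saddle point: C6, O2, C8 and C7. The step runs from `C[C:8](=O)[CH2:7][C:6](=[O:2])N(C)N` to `C=C(OC(C)=O)N(C)N`.

B: Which bonds change in that ring?

A: C8-O2 forms and C7-C8 breaks. C7-C6 rises to a double bond, and C6-O2 drops to a single bond. So C8, with its methyl group and its oxygen, leaves C7 and ends on O2.

B: Where were the structures found?

A: The saddle point and the minima on both sides were optimised at B3LYP-D3(BJ)/def2-SVP in the gas phase. Every other level here is a single point on those geometries.

B: Then two questions are open. How high is the saddle point above the reactant, and how far does that number differ from level to level?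

A: For the numbers that answer them, energies are given in electronic energy at B3LYP-D3(BJ)/def2-SVP in the gas phase, unless something else is named, and a barrier is counted from the minimum at the reactant end of the path. The calculation gives a barrier of 51.6 kcal/mol in electronic energy above the minimum at the reactant end of the path at B3LYP-D3(BJ)/def2-SVP in the gas phase. Between the two ends of the path lies a 23.2 kcal/mol reaction energy in electronic energy between the minima at the two ends of the path at B3LYP-D3(BJ)/def2-SVP in the gas phase.

B: What does B3LYP/def2-SVP give for the same step, with the dispersion term taken away?

A: There the saddle point stands at a barrier of 51.5 kcal/mol in electronic energy above the minimum at the reactant end of the path at B3LYP/def2-SVP//B3LYP-D3(BJ)/def2-SVP in the gas phase. The two ends of the path come out with a 23.5 kcal/mol reaction energy in electronic energy between the minima at the two ends of the path at B3LYP/def2-SVP//B3LYP-D3(BJ)/def2-SVP in the gas phase. At B3LYP-D3(BJ)/def2-SVP, in electronic energy, the D3(BJ) dispersion term moves the barrier, counted from the minimum at the reactant end of the path, by 0.1 kcal/mol, which counts as about the same.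

B: Now another functional and a new basis set. What comes out at M06-2X/def2-TZVP?

A: The single point there yields a barrier of 53.3 kcal/mol in electronic energy above the minimum at the reactant end of the path at M06-2X/def2-TZVP//B3LYP-D3(BJ)/def2-SVP in the gas phase. For the two ends of the path it yields a 21.0 kcal/mol reaction energy in electronic energy between the minima at the two ends of the path at M06-2X/def2-TZVP//B3LYP-D3(BJ)/def2-SVP in the gas phase. As for the shift, going from B3LYP-D3(BJ)/def2-SVP to M06-2X/def2-TZVP//B3LYP-D3(BJ)/def2-SVP, in electronic energy in the gas phase, raises the barrier, counted from the minimum at the reactant end of the path, by 1.7 kcal/mol.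

B: And the remaining one, ωB97M-V/def2-TZVP?

A: Here the saddle point stands at a barrier of 52.9 kcal/mol in electronic energy above the minimum at the reactant end of the path at ωB97M-V/def2-TZVP//B3LYP-D3(BJ)/def2-SVP in the gas phase. The two ends of the path show a 22.8 kcal/mol reaction energy in electronic energy between the minima at the two ends of the path at ωB97M-V/def2-TZVP//B3LYP-D3(BJ)/def2-SVP in the gas phase. Against the level of the geometries, going from B3LYP-D3(BJ)/def2-SVP to ωB97M-V/def2-TZVP//B3LYP-D3(BJ)/def2-SVP, in electronic energy in the gas phase, raises the barrier, counted from the minimum at the reactant end of the path, by 1.3 kcal/mol.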